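Student: How high is the barrier of this step, when one saddle point gets several numbers?

Tutor: Begin with the bonds that have to change in `c1c(c([c:3](c(C(=O)OC)[nH]1)[O-:9])=O)C(NCc1ccc(cc1)F)=O.C[CH2:1][Br:8]>>C(c1c(=O)[c:3](c([nH]c1)C(OC)=O)[O:9][CH2:1]C)(NCc1ccc(cc1)F)=O.[Br-:8]`: O9-C1 is the new bond, and C1-Br8 breaks. In the substrate O9 carries the negative charge and is bonded to the ring carbon C3; in the bromoethane C1 carries Br8 and a methyl group. In the products O9 and C1 are bonded, and Br8 stands alone as bromide. The step is a displacement of halide from an alkyl halide by an aryloxide. One saddle point lies between these two sides. Which kind of energy do we quote for it, and from which zero do we count?

Take one convention to begin with: the scale is gas-phase electronic energy, from the separated molecules, where nothing else is named. The neural network potential OrbMol v2 provided the coordinates and energies. The step then carries a 7.2 kcal/mol barrier, in electronic energy, above the isolated molecules. The path was traced from a single starting conformer.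

Now the kind of energy. The treatment of low modes after Grimme gives each vibration an entropy between that of a harmonic oscillator and that of a free rotor, the softer the vibration, the closer to the rotor, while zero-point energy and enthalpy stay harmonic. With that treatment the step carries a 20.0 kcal/mol barrier, in free energy (low modes treated after Grimme, 1 atm and 298 K), above the isolated molecules. Side by side, the barrier from the isolated molecules grows by 12.8 kcal/mol as free energy replaces electronic energy.

Now the zero of the count. Two partners offer two candidates: the molecules apart, and the pair that they form. For the pair, the computation gives an 18.4 kcal/mol barrier, in electronic energy, above the complex of both partners. The electronic barrier is 11.2 kcal/mol higher from the partners' complex than from the separate molecules. The same zero in free energy carries a 19.2 kcal/mol barrier, in free energy, above the complex of the two partners. The potential approximates ωB97M-V in def2-TZVPD.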